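`C/[N+:1]([O-:6])=[CH:7]/C#N.C[C:3]#[C:2]Br`

I start with the ring. Five atoms carry all the change: N1, O6, C2, C3 and C7. I trace them in the labelled reaction, `C/[N+:1]([O-:6])=[CH:7]/C#N.C[C:3]#[C:2]Br>>C[N:1]1[O:6][C:2](Br)=[C:3](C)[C@@H:7]1C#N`.

One partner is `C/[N+:1]([O-:6])=[CH:7]/C#N`. In it N1 bears a methyl group and a formal positive charge. O6 hangs on N1 and bears the formal negative charge. C7 is double-bonded to N1 and holds one hydrogen and the cyano group. The other partner is `C[C:3]#[C:2]Br`. Here C3 bears a methyl group, C2 bears the bromine, and a triple bond joins the two carbons.

Now the product, `C[N:1]1[O:6][C:2](Br)=[C:3](C)[C@@H:7]1C#N`. I walk round its ring: N1, O6, C2, C3, C7, and back to N1. That settles the bookkeeping. C7-C3 forms. O6-C2 forms. These are the two new bonds, one at each end of the three-atom chain C7, N1, O6. C7-N1 drops to a single bond. C3-C2 is a triple bond in the alkyne and is drawn double in the ring. The formal charges on N1 and O6 are gone in the product. The bromine ends up on the ring carbon next to O6, and the methyl group of C3 ends up next to the carbon with the cyano group.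

What is open? Where on the path does the transition state lie? How high is it? How long are the two new bonds there, and what are their bond orders? Does the path run through in one go, or does it pause? And where do energy and bonds stand at the product end?

I need conventions before any value. On the bonds: by bond order is meant the Wiberg bond order in the IAO basis, by charge the IAO charge. On the energies: energies are given in electronic energy at B3LYP-D3(BJ)/def2-SVP in the gas phase, unless something else is named, and a barrier is counted from the complex of the two partners.

I take the shape of the path as my next item, and the calculation finds that the path has a single stage. I commit to that and move on to the top of the profile.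

At the top I look at the two gaps in the ring, the one between C7 and C3 and the one between O6 and C2. 39% into the stretch of the path in which the bonds change, the electronic energy at B3LYP-D3(BJ)/def2-SVP in the gas phase stands at 20.9 kcal/mol above the complex of the two partners; C7-C3 is 2.28 Å long (bond order 0.29), O6-C2 is 2.08 Å long (0.32). This is the saddle point itself: the transition state lies at 39% of the stretch of the path in which the bonds change. As for its character, judged by how far the bond changes have come, the transition state is early.

That gives me the height. The path's own value is a barrier of 20.9 kcal/mol in electronic energy above the complex of the two partners at B3LYP-D3(BJ)/def2-SVP in the gas phase. A single-point energy on the same geometry yields a barrier of 22.8 kcal/mol in electronic energy above the complex of the two partners at ωB97M-V/def2-TZVP//B3LYP-D3(BJ)/def2-SVP in the gas phase.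

Next I ask where each new bond reaches its midpoint. For the carbon-carbon contact, C7-C3 is half changed at 54% of the stretch of the path in which the bonds change. For the oxygen-carbon contact, O6-C2 is half changed at 56% of that stretch.

I move on to the product end. There I look at the same two distances again, now as ring bonds, and at the energy against the starting complex. 99% into the stretch of the path in which the bonds change, the electronic energy at B3LYP-D3(BJ)/def2-SVP in the gas phase stands at 26.4 kcal/mol below the complex of the two partners; C7-C3 is 1.59 Å long (bond order 0.91), O6-C2 is 1.42 Å long (1.00).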